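`FC(F)(F)[C:7]([C@@H:1](c1ccccc1)[CH2:6][CH:2]=[CH2:5])=[CH2:8]`

Six atoms, C1, C6, C2, C5, C8 and C7, make up the ring of reacting atoms at the saddle point of this step, and the shape of that ring is a boat: `FC(F)(F)[C:7]([C@@H:1](c1ccccc1)[CH2:6][CH:2]=[CH2:5])=[CH2:8]>>FC(F)(F)/[C:7](=[CH:1]\c1ccccc1)[CH2:8][CH2:5][CH:2]=[CH2:6]`. As drawn, from left to right, this step is a Cope rearrangement.

In the reactant as drawn, C1 carries the phenyl group and is bonded to both C7 and C6. C7 carries the trifluoromethyl group and is doubly bonded to the methylene end C8. C6 is bonded to C2, and C2 is doubly bonded to the methylene end C5. Across the arrow, C5-C8 forms and C6-C1 breaks. C2-C6 rises to a double bond, and C1-C7 rises to a double bond. C5-C2 drops to a single bond, and C7-C8 drops to a single bond. In the product, C1 carries the phenyl group and C7 the trifluoromethyl group, and the two carbons C8 and C5 link C7 to C2, with C6 as the methylene end of the chain.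

The saddle point and the minima on both sides were optimised at B3LYP-D3(BJ)/def2-SVP in the gas phase, and each other level in this discussion is a single point on those geometries. How high is the barrier at the level of the geometries? What happens to it on going to B3LYP/6-31G(d), and what on going to B3LYP-D3(BJ)/6-31G(d)? And what value does the reaction energy take at each of these three levels?

For all that comes next, energies are given in electronic energy at B3LYP-D3(BJ)/def2-SVP in the gas phase, unless something else is named, and a barrier is counted from the reactant at its lowest located minimum. Start with the shifts, taking the two single points in turn. In electronic energy in the gas phase, the change from B3LYP-D3(BJ)/def2-SVP to B3LYP/6-31G(d)//B3LYP-D3(BJ)/def2-SVP raises the barrier, counted from the reactant at its lowest located minimum, by 1.6 kcal/mol. For the second single point, in electronic energy in the gas phase, the change from B3LYP-D3(BJ)/def2-SVP to B3LYP-D3(BJ)/6-31G(d)//B3LYP-D3(BJ)/def2-SVP moves the barrier, counted from the reactant at its lowest located minimum, by 0.8 kcal/mol, which counts as about the same.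

Now the barriers themselves, in the same sequence of levels, opening with the level of the geometries. To pass from the reactant to the saddle point, the molecule has to cross a barrier in electronic energy above the reactant at its lowest located minimum at B3LYP-D3(BJ)/def2-SVP in the gas phase that comes to 35.9 kcal/mol. The first single point yields a barrier in electronic energy above the reactant at its lowest located minimum at B3LYP/6-31G(d)//B3LYP-D3(BJ)/def2-SVP in the gas phase that comes to 37.5 kcal/mol. From the second single point comes a barrier in electronic energy above the reactant at its lowest located minimum at B3LYP-D3(BJ)/6-31G(d)//B3LYP-D3(BJ)/def2-SVP in the gas phase that comes to 35.0 kcal/mol.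

What remains is the energy of the reaction itself, again opening with the level of the geometries. The conversion of reactant into product carries a -2.5 kcal/mol reaction energy in electronic energy between the separate, relaxed molecules of the two sides at B3LYP-D3(BJ)/def2-SVP in the gas phase. The first single point yields a -4.6 kcal/mol reaction energy in electronic energy between the separate, relaxed molecules of the two sides at B3LYP/6-31G(d)//B3LYP-D3(BJ)/def2-SVP in the gas phase. From the second single point comes a -3.2 kcal/mol reaction energy in electronic energy between the separate, relaxed molecules of the two sides at B3LYP-D3(BJ)/6-31G(d)//B3LYP-D3(BJ)/def2-SVP in the gas phase. Outside that comparison, ωB97M-V/def2-TZVP, which benchmarks usually find more accurate, gives this step a barrier of 45.0 kcal/mol on the same geometries.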